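`[CH2:4]=[N+:2]=[N-:5].CS(=O)(=O)/[CH:7]=[CH:8]/C>>CS(=O)(=O)[C@@H:7]1[N:5]=[N:2][CH2:4][C@H:8]1C`

`[CH2:4]=[N+:2]=[N-:5].C/[CH:8]=[CH:7]/C>>C[C@H:8]1[CH2:4][N:2]=[N:5][C@@H:7]1C`

The two reactions shown share their class: either one, taken from left to right as drawn, is a 1,3-dipolar cycloaddition of a diazo compound to an alkene.

A single group separates the two drawings: the methylsulfonyl member has a methylsulfonyl group on C7 where the methyl member has a methyl group. On the left-hand side of each reaction stand two separate molecules. One is the diazo compound, a chain of C4, N2 and N5 with a positive formal charge on N2 and a negative one on N5, C4 being a methylene end. The other is an alkene with its double bond between C7 and C8 and a methyl group on C8. On the right-hand side stands one molecule, a five-membered ring of C4, N2, N5, C7 and C8 that carries no formal charges. Two bonds are new there: C4-C8 forms, and N5-C7 forms. C4-N2 drops to a single bond. C8-C7 drops to a single bond. The changed group is attached directly to C7 on both sides, and C7 is an atom whose bonds change: on the left-hand side it is an alkene carbon, on the right-hand side a ring carbon bonded to N5 and C8.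

Both reaction energies are defined alike: the difference between the separate, relaxed molecules of the two sides, with the left-hand side subtracted; reactants and products keep the structures optimised at B3LYP-D3(BJ)/def2-SVP, at whichever level their energy is computed; which member has the lower, that is the more negative, reaction energy is said only for differences above 1.0 kcal/mol; neither the kind of energy nor the medium changes: each number is an electronic reaction energy in the gas phase. For the reaction energy at B3LYP/def2-SVP the calculation returns -28.6 kcal/mol for the methylsulfonyl member and -27.1 kcal/mol for the methyl member: the methylsulfonyl member is lower in reaction energy by 1.5 kcal/mol. At B3LYP-D3(BJ)/def2-SVP the reaction energy of the methylsulfonyl member is -36.0 kcal/mol and that of the methyl member -33.0 kcal/mol: a difference of 3.0 kcal/mol, and the methylsulfonyl member lies lower. The difference, the methyl member's reaction energy less the methylsulfonyl member's, is itself a reaction energy: that of a formal exchange, the methyl member's reaction run forwards and the methylsulfonyl member's run backwards. Putting B3LYP-D3(BJ)/def2-SVP in place of B3LYP/def2-SVP shifts the methylsulfonyl member's reaction energy by -7.4 kcal/mol and the methyl member's by -5.9 kcal/mol; that takes the difference from +1.5 kcal/mol to +3.0 kcal/mol: a change of 1.5 kcal/mol. The count for this class covers 132 pairs built from 150 reactions: 0.5 kcal/mol is the median size of a difference's change, 6.6 kcal/mol that of a reaction energy's shift; in eight pairs out of ten the change is 1.1 kcal/mol or less; 91 pairs can be ranked at B3LYP/def2-SVP, and at B3LYP-D3(BJ)/def2-SVP the ranking is unchanged in 80, reversed in none and lost, as too close, in 11; this pair was itself counted. For one more pair from the class, carry the difference at B3LYP/def2-SVP over unchanged; eight times out of ten the difference at B3LYP-D3(BJ)/def2-SVP lies within 1.1 kcal/mol of that; in 80 of the 91 ranked pairs the lower member stays the same; for a single reaction energy the median shift is 6.6 kcal/mol, two times the difference's 0.5 kcal/mol or more; what is measured is the change of level, not the error of either level. In this pair the difference changes by 1.5 kcal/mol, outside the rule's 1.1 kcal/mol; at B3LYP/def2-SVP as at B3LYP-D3(BJ)/def2-SVP, the lower reaction energy belongs to the methylsulfonyl member.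

How often such an estimate holds was counted on some computed cases of the class; for further cases it may hold less often.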